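The step reads `[Pd+:2](<-[P:6](C)(C)C)(<-[OH:1][B-:3]([c:5]1cccs1)(O)O)[c:4]1c2N[C@@H](N(Cc3ccccc3)c2nc(SCCC)n1)C(=O)NCC(C)C>>[Pd:2](<-[P:6](C)(C)C)([c:5]1cccs1)(<-[OH:1][B:3](O)O)[c:4]1nc(nc2c1N[C@@H](N2Cc1ccccc1)C(=O)NCC(C)C)SCCC`. At one end lies the thiophene ring, and the hydroxyl oxygen O1 on boron leads from B3 to Pd2. At the start C5 is bound to B3 and already reaches the fourth site on Pd2. The metal also holds C4 of a fused heteroaryl ring system that bears benzyl, propylthio and isobutyl amide groups. Pd2 carries trimethylphosphine through P6. What happens here is the transmetalation of an aryl boronate to palladium. The bond Pd2-C5 is completed, and C5-B3 is lost. A neural network potential named OrbMol v2 yielded energies and coordinates.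

The forecaster read the start as an ion pair held within one molecule, with a formal positive charge on Pd2 and a formal negative one on B3, and judged that O1, set opposite the strongly donating C4, was weakly held by the metal. It took the step for a shift in which C5 slid from B3 onto Pd2 while O1 stayed attached, and it saw little reorganisation ahead, as C5 already leaned on the vacant site opposite P6. The electron-rich thiophene made C5 strongly nucleophilic towards an electrophilic metal, though the donating phosphine and heteroaryl tempered that metal, and the main cost lay in stretching C5-B3 and reshaping boron towards a trigonal centre, which pointed to a modest barrier. It judged the step clearly downhill, as the charges collapsed in the gas phase, boron became neutral with strong oxygen donation, and a real palladium-carbon sigma bond formed, against a weakly held boron ligand opposite C4 and the strong donors C4 and C5 coming to adjacent sites. At the saddle point it placed C5 already near the metal, a little beyond a finished bond, with C5-B3 stretched part of the way, as suited an early-to-middle saddle point in an exothermic step.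

Around Pd2 the arrangement runs as follows. At the top of the barrier C5 stands opposite P6, and O1 opposite C4. Pd2-C5 is 2.34 Å in the starting form, 2.16 Å at the top of the barrier and 2.05 Å in the final form. On the forming bond at the saddle point the forecaster gave 2.17 Å, which is 0.01 Å too long. C5-B3 runs from 1.66 Å in the starting form to 2.06 Å at the top of the barrier. The guess for the breaking bond at the transition state, 1.86 Å, lay 0.20 Å too short. Pd2-O1 runs from 2.13 Å in the starting form to 2.17 Å at the top of the barrier. The sum of the three oxygen-boron-oxygen angles at B3 moves from 332° through 345° at the top of the barrier to 360°. At the top of the barrier the angle C4-Pd2-C5 comes to 91°; it is 107° in the starting form and 88° in the final form. The angle P6-Pd2-C5 is 176° at the top of the barrier and 175° in the final form. The potential was built to copy ωB97M-V with def2-TZVPD. The energies complete the account. Counting starts at the starting form, with gas-phase electronic energy. The path begins with a climb of 10.4 kcal/mol to the saddle point. The barrier belongs to a single initial conformer. The guess for the barrier, 9.0 kcal/mol, ended up 1.4 kcal/mol too low. The profile also holds a return barrier of 11.8 kcal/mol. Counted from the start, the final form is 1.4 kcal/mol lower. For the end minus the start the guess was -17.0 kcal/mol, 15.6 kcal/mol too low. No further arrangement of the groups round palladium was computed.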